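`[CH2:9]=[N+:3]=[N-:5].CO/[CH:6]=[CH:1]/C>>CO[C@@H:6]1[N:5]=[N:3][CH2:9][C@H:1]1C`

`[CH2:9]=[N+:3]=[N-:5].C/[CH:1]=[CH:6]/C>>C[C@H:1]1[CH2:9][N:3]=[N:5][C@@H:6]1C`

The two reactions drawn here belong to one class: read from left to right, each is a 1,3-dipolar cycloaddition of a diazo compound to an alkene.

Both the methoxy member and the methyl member start from the same diazo compound, diazomethane, whose chain runs from the methylene carbon C9 through the middle nitrogen N3, with its formal positive charge, to the terminal nitrogen N5, with its formal negative charge. Each alkene partner has a double bond between C1 and C6, and C1 carries a methyl group in both. In each reaction two bonds form, C9-C1 and N5-C6, and no bond breaks outright: C9-N3 and C1-C6 each drop to a single bond. The one group that is changed sits on C6, an atom that gains a bond: a methoxy group, attached through its oxygen, in the methoxy member, and a methyl group in the methyl member. Each product is a neutral ring of five atoms, C9, N3, N5, C6 and C1, with a nitrogen-nitrogen double bond.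

The zero of both barriers is the separated molecules; electronic energy and the level B3LYP-D3(BJ)/def2-SVP apply to every barrier here; two barriers that lie 1.0 kcal/mol or less apart count as too close to call; no structure is optimised anew in the solvent model: the geometries are the gas-phase ones. The methoxy member's barrier stands at 17.1 kcal/mol and the methyl member's at 15.4 kcal/mol in the gas phase; between the two lies a gap of 1.7 kcal/mol, the methyl member being the lower. In a conductor-like polarizable continuum model of toluene, the methoxy member has a barrier of 17.6 kcal/mol and the methyl member one of 15.9 kcal/mol; the gap is 1.7 kcal/mol, and the lower barrier is the methyl member's. From the gas phase to the conductor-like model of toluene the methoxy member's barrier moves by +0.5 kcal/mol and the methyl member's by +0.5 kcal/mol: taken as the methyl member's barrier less the methoxy member's, the gap is -1.7 kcal/mol before the change and after, the same to the tenth. For the 123 pairs counted in this class, which 142 reactions make up, barriers move by 0.5 kcal/mol in the median, gaps by 0.3 kcal/mol, each taken without its sign; in eight of ten pairs the gap moves by 0.6 kcal/mol at most; counted over the 102 pairs whose gap is called in the gas phase: the same order in the conductor-like model of toluene in 101, the other order in none, too close to call in 1; this pair is one of those counted. If a further pair of this class is in question, the gap in the gas phase stands for the gap in the conductor-like model of toluene, give or take 0.6 kcal/mol in eight cases of ten; a barrier by itself moves by 0.5 kcal/mol in the median, more than a gap (0.3 kcal/mol) but less than twice as far; these numbers leave aside how near the continuum model comes to the truth. This pair's gap moves by 0.0 kcal/mol, within the allowance of 0.6 kcal/mol; the methyl member has the lower barrier in the gas phase and in the conductor-like model of toluene alike: the order holds.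

How often such an estimate holds was counted on some computed cases of the class; for further cases it may hold less often.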